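Let us put the reaction on the board: `N#Cc1cccc([N:9]=[N+:3]=[N-:2])c1.O=[N+]([O-])[C:5]1=[CH:7]CCC1>>N#Cc1cccc([N:9]2[N:3]=[N:2][C@H:7]3CCC[C@@:5]23[N+](=O)[O-])c1`. We read the left side group by group. N9 of the azide carries the aryl ring, and that ring also bears a cyano group. In the alkene, C5 carries the nitro group, while its partner across the double bond, C7, carries one hydrogen. Both alkene carbons belong to a five-membered carbocycle.

As drawn, from left to right, this step is a 1,3-dipolar cycloaddition of an azide to an alkene.

What has to change? Two bonds form, N9-C5 and N2-C7. C5-C7 drops to a single bond, and so does N9-N3. On the right we find a new five-membered ring of N9, N3, N2, C7 and C5, fused to the carbocycle.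

How high should the climb be? The forecaster reasoned that the nitro group would pull electron density out of the double bond and that the azide would donate into it. The forecaster judged that the substitution at C5 would add to the barrier and that this would partly offset the activation. For the overall energy, the forecaster reasoned that trading two pi bonds for two new single bonds would release a good deal of energy and that the fused ring and the quaternary carbon would trim that release.

We need one agreement for everything that comes next: the level is ωB97M-V/def2-TZVP//B3LYP-D3(BJ)/def2-SVP in the gas phase, the energies are given in electronic energy and a barrier is counted from the separated molecules, unless something else is named. The calculation arrives at a barrier that comes to 15.4 kcal/mol above the separated molecules, in electronic energy at ωB97M-V/def2-TZVP//B3LYP-D3(BJ)/def2-SVP in the gas phase. The blind forecast of 21.0 kcal/mol for the barrier in electronic energy above the separated molecules at ωB97M-V/def2-TZVP//B3LYP-D3(BJ)/def2-SVP in the gas phase proved 5.6 kcal/mol too high.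

Now, where does the count begin? The two partners also meet in a complex at the reactant end of the path. That zero gives a barrier that comes to 23.7 kcal/mol above the complex of the two partners, in electronic energy at ωB97M-V/def2-TZVP//B3LYP-D3(BJ)/def2-SVP in the gas phase. How far apart do the two zeros lie on the geometry's own level? Counted from the complex of the two partners the barrier in electronic energy at B3LYP-D3(BJ)/def2-SVP in the gas phase is 10.4 kcal/mol higher than counted from the separated molecules. The depth of the complex is no sharp number here: in a double-zeta basis close partners borrow each other's basis functions, and that lowers both the complex and the transition state by a few kcal/mol against the separated molecules.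

Next we leave the geometries alone and change the method and basis. With the saddle point and the minima on both sides kept as optimised at B3LYP-D3(BJ)/def2-SVP, the barrier in electronic energy above the separated molecules in the gas phase comes to 8.7 kcal/mol at B3LYP-D3(BJ)/def2-SVP, 13.9 kcal/mol at B3LYP-D3(BJ)/def2-TZVP, 13.6 kcal/mol at M06-2X/6-311+G(d,p), 18.3 kcal/mol at M06-2X/def2-TZVP and 15.4 kcal/mol at ωB97M-V/def2-TZVP. We write the shifts on the board one by one. In electronic energy in the gas phase, the change from B3LYP-D3(BJ)/def2-SVP to B3LYP-D3(BJ)/def2-TZVP//B3LYP-D3(BJ)/def2-SVP raises the barrier, counted from the separated molecules, by 5.2 kcal/mol. Then, in electronic energy in the gas phase, the change from B3LYP-D3(BJ)/def2-SVP to M06-2X/6-311+G(d,p)//B3LYP-D3(BJ)/def2-SVP raises the barrier, counted from the separated molecules, by 4.9 kcal/mol. Finally, in electronic energy in the gas phase, the change from B3LYP-D3(BJ)/def2-SVP to M06-2X/def2-TZVP//B3LYP-D3(BJ)/def2-SVP raises the barrier, counted from the separated molecules, by 9.6 kcal/mol.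

Where does the step lead? The step delivers a reaction energy of -34.1 kcal/mol between the separate, relaxed molecules of the two sides, in electronic energy at ωB97M-V/def2-TZVP//B3LYP-D3(BJ)/def2-SVP in the gas phase. The blind forecast of -30.0 kcal/mol for the reaction energy in electronic energy between the separate, relaxed molecules of the two sides at ωB97M-V/def2-TZVP//B3LYP-D3(BJ)/def2-SVP in the gas phase proved 4.1 kcal/mol too high. The path has a reaction energy of -25.7 kcal/mol between the minima at the two ends of the path, in electronic energy at ωB97M-V/def2-TZVP//B3LYP-D3(BJ)/def2-SVP in the gas phase. We also have a reaction energy of -20.8 kcal/mol between the minima at the two ends of the path, in electronic energy at B3LYP-D3(BJ)/def2-SVP in the gas phase.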